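`N[CH:6]([CH:9]=O)[CH:4]=O`

Two bonds break and one forms in this step: C9-H9 breaks, C6-C4 breaks, and C4-H9 forms. The reactant `N[CH:6]([CH:9]=O)[CH:4]=O` carries an amino group and two aldehyde groups on the central carbon C6. One aldehyde carbon is C9, which holds H9; the other is C4. When H9 passes from C9 to C4 and C4 is cut loose from C6, C4 leaves with its oxygen and two hydrogens as `C=O`. What stays is `N[CH:6]=[C:9]=O`, in which C6-C9 rises to a double bond while C9 keeps its double bond to oxygen. One molecule thus gives two.

At the saddle point the reacting atoms C6, C9, H9 and C4 form a ring of four atoms. The saddle point and the minima on both sides of it were optimised at B3LYP-D3(BJ)/def2-SVP in the gas phase. Each of the other levels is a single point on those structures.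

A barrier is always a barrier at some level. How does the barrier of this step respond when the dispersion term is left out and all else is kept? What happens on passing to a level that differs in both method and basis set? And how high is the barrier at each of the three levels?

An energy convention is needed at this point: what follows is electronic energy at B3LYP-D3(BJ)/def2-SVP in the gas phase wherever nothing else is named, with each barrier counted from the minimum at the reactant end of the path.

The shifts come before the barriers, with the level closest in name to the geometry's own taken at the start. The calculation finds that going from B3LYP-D3(BJ)/def2-SVP to B3LYP/def2-SVP//B3LYP-D3(BJ)/def2-SVP, in electronic energy in the gas phase, moves the barrier, counted from the minimum at the reactant end of the path, by 0.3 kcal/mol, which counts as about the same. For the remaining level, going from B3LYP-D3(BJ)/def2-SVP to ωB97M-V/def2-TZVP//B3LYP-D3(BJ)/def2-SVP, in electronic energy in the gas phase, raises the barrier, counted from the minimum at the reactant end of the path, by 8.9 kcal/mol.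

Now the barriers themselves, in the same order of levels. The level of the geometry itself yields a barrier in electronic energy above the minimum at the reactant end of the path at B3LYP-D3(BJ)/def2-SVP in the gas phase that comes to 57.9 kcal/mol. The single points with the dispersion term left out give a barrier in electronic energy above the minimum at the reactant end of the path at B3LYP/def2-SVP//B3LYP-D3(BJ)/def2-SVP in the gas phase that comes to 57.5 kcal/mol. The single points at the remaining level give a barrier in electronic energy above the minimum at the reactant end of the path at ωB97M-V/def2-TZVP//B3LYP-D3(BJ)/def2-SVP in the gas phase that comes to 66.8 kcal/mol.

The reaction energies run from the reactant minimum to the minimum that holds the two products. The geometry's own level has a 28.7 kcal/mol reaction energy in electronic energy between the minima at the two ends of the path at B3LYP-D3(BJ)/def2-SVP in the gas phase. Next comes a 27.2 kcal/mol reaction energy in electronic energy between the minima at the two ends of the path at B3LYP/def2-SVP//B3LYP-D3(BJ)/def2-SVP in the gas phase. The series closes with a 29.6 kcal/mol reaction energy in electronic energy between the minima at the two ends of the path at ωB97M-V/def2-TZVP//B3LYP-D3(BJ)/def2-SVP in the gas phase.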